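`C[N:7](C)[CH:8](C)[NH:3][C:4](=O)O`

I start with the ring. Four atoms make it at the transition state: N7, C8, N3 and C4. I write the whole reaction down so that I can read it: `C[N:7](C)[CH:8](C)[NH:3][C:4](=O)O>>[H]/[N:3]=[CH:8]\C.C[N:7](C)[C:4](=O)O`.

Now the reactant, atom by atom. C8 carries a methyl group and one hydrogen. It is joined to N7, which bears two methyl groups, and to N3. N3 has one hydrogen and is joined to C4. C4 has a doubly bonded oxygen and a hydroxyl group.

Now the products. N7 sits on C4. N3 and C8 stand apart in a small molecule of their own, with a double bond between them.

So I make my list. N7-C4 forms. N3-C4 breaks. C8-N7 breaks. C8-N3 rises to a double bond. That is one bond formed and two broken. Every side of the ring is on this list. The dimethylamino group leaves C8 and lands on C4, and C4 gives up N3.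

What is open? I have three questions and one extra. Where on the path does the transition state lie? Do the three bonds that form or break change together or one after the other? How high is the climb? And how do the two ends of the path stand against each other?

I fix my terms now. The level is B3LYP-D3(BJ)/def2-SVP in the gas phase and the energies are given in electronic energy, unless something else is named; a barrier is counted from the minimum at the reactant end of the path. Bond orders are Wiberg bond orders in the IAO basis.

I begin at the reactant end and look at the three bonds in the ring: the one that has to form and the two that have to break. 1% into the stretch of the path in which the bonds change, the electronic energy at B3LYP-D3(BJ)/def2-SVP in the gas phase stands at 16.3 kcal/mol above the minimum at the reactant end of the path; N7-C4 is 2.35 Å long (bond order 0.04), N3-C4 is 1.41 Å long (1.05), C8-N7 is 1.45 Å long (0.99).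

Next I take up the second question. Each of the three bonds gets its own mark on the stretch, so I go through them one at a time. N7-C4 is half changed at 48% of the stretch of the path in which the bonds change. N3-C4 is half changed at 59% of that stretch. C8-N7 is half changed at 60% of that stretch. I also want the shape of the whole change. Along the path the bonds change in one stage.

Now I go to the top of the climb, and I settle where it sits. The transition state lies at 64% of the stretch of the path in which the bonds change. Judged by how far the bond changes have come, the transition state is late. Then comes its height. The saddle point carries a barrier in electronic energy above the minimum at the reactant end of the path at B3LYP-D3(BJ)/def2-SVP in the gas phase that comes to 59.8 kcal/mol. Beside it stands a barrier in electronic energy above the minimum at the reactant end of the path at ωB97M-V/def2-TZVP//B3LYP-D3(BJ)/def2-SVP in the gas phase that comes to 60.3 kcal/mol.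

Past the saddle point I return to the ring. I want the lengths of the same three bonds, and their bond orders. 73% into the stretch of the path in which the bonds change, the electronic energy at B3LYP-D3(BJ)/def2-SVP in the gas phase stands at 55.8 kcal/mol above the minimum at the reactant end of the path; N7-C4 is 1.52 Å long (bond order 0.85), N3-C4 is 1.95 Å long (0.30), C8-N7 is 2.11 Å long (0.22). At 73% of that stretch the path is not yet at its end: the energy there lies 53.0 kcal/mol above the minimum at the product end of the path. The step has a reaction energy in electronic energy between the minima at the two ends of the path at B3LYP-D3(BJ)/def2-SVP in the gas phase that comes to 2.8 kcal/mol.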